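How do the bonds change in `Cl[C:2]#[N+:8][O-:3].COC[C:4](C(F)F)=[O:6]>>COC[C@@:4]1(C(F)F)[O:3][N:8]=[C:2](Cl)[O:6]1`, and how far does the barrier of this step depend on the kind of calculation behind it?

Two bonds have to be made, C2-O6 and O3-C4, while C2-N8 drops to a double bond and O6-C4 drops to a single bond.

The step drawn here, read from left to right, is a 1,3-dipolar cycloaddition of a nitrile oxide to a carbonyl group.

Take the two molecules in turn. In `[O-:3][N+:8]#[C:2]Cl`, C2 carries the chlorine and a triple bond to N8; N8 has a formal positive charge and is bonded to O3, which has a formal negative charge. In `COC[C:4](=[O:6])C(F)F`, C4 is the carbonyl carbon, double-bonded to O6, and it bears a methoxymethyl group and a difluoromethyl group.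

The product `COC[C@@:4]1(C(F)F)[O:3][N:8]=[C:2](Cl)[O:6]1` has a new five-membered ring of C4, O3, N8, C2 and O6, and both formal charges are gone. C2 now bears the chlorine, O6 and a double bond to N8; C4, a stereocentre as drawn, bears O3, O6 and its two side groups.

Barriers from the separated molecules, in electronic energy, in the gas phase, on geometries optimised at B3LYP-D3(BJ)/def2-SVP. This step's barrier reads 4.1 kcal/mol at B3LYP-D3(BJ)/def2-SVP and 6.8 kcal/mol at ωB97M-V/def2-TZVP, a move by +2.7 kcal/mol. In its class, 69 steps computed alike, the same change comes to +2.2 kcal/mol in the median and to between +1.5 kcal/mol and +3.0 kcal/mol in eight of ten: this step lies inside that span. A next step of this class computed alike: its barrier at B3LYP-D3(BJ)/def2-SVP plus the class's median, give or take 0.8 kcal/mol, is what to expect at ωB97M-V/def2-TZVP: it held in eight of ten or more of these steps. Left as it stands, this step's 4.1 kcal/mol at B3LYP-D3(BJ)/def2-SVP lies 2.7 kcal/mol from its barrier at ωB97M-V/def2-TZVP; adding the median gives 6.3 kcal/mol and leaves 0.5 kcal/mol: within the allowance. This step belongs to the 69 steps counted.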